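Before any energy, what do the structures as drawn actually say? One molecule is `c1ccc([C:2]#[N+:5][S-:1])cc1`: a phenyl ring sits on C2, N5 stands next to C2 with a formal positive charge, and S1 at the end of the chain carries the formal negative charge. The other is `Brc1ccc([C:9]#[CH:8])cc1`: C9 carries the bromophenyl group, and C8 carries a hydrogen.

Which bonds must form? That depends on how the two ends of the triple bond meet the two ends of the chain. One way is drawn as `c1ccc([C:2]#[N+:5][S-:1])cc1.Brc1ccc([C:9]#[CH:8])cc1>>Brc1ccc(-[c:9]2[s:1][n:5][c:2](-c3ccccc3)[cH:8]2)cc1`. Here C2-C8 forms and S1-C9 forms, and the bromophenyl group ends up on the carbon bonded to sulfur. This is the substituted carbon at sulfur path, and its product is `Brc1ccc(-c2cc(-c3ccccc3)ns2)cc1`. The other way is drawn as `c1ccc([C:2]#[N+:5][S-:1])cc1.Brc1ccc([C:9]#[CH:8])cc1>>Brc1ccc(-[c:9]2[c:2](-c3ccccc3)[n:5][s:1][cH:8]2)cc1`. Here C2-C9 forms and S1-C8 forms, and the bromophenyl group ends up on the carbon bonded to the phenyl-bearing C2. This is the substituted carbon at carbon path, and its product is `Brc1ccc(-c2csnc2-c2ccccc2)cc1`. Either product holds a five-membered ring of sulfur, nitrogen and three carbons. What the drawing leaves open is how high each barrier stands.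

What could be expected from the structures alone? The forecaster reasoned that the bond from C2 to the alkyne would be tight at the transition state and the bond to sulfur long and soft. It reasoned that such a sulfur contact would tolerate a substituent on its carbon better than the carbon-carbon contact would. The forecaster thought that C8 would be the more electrophilic end of the triple bond. The forecaster expected that the substituted carbon at sulfur path would have the lower barrier. It guessed a definite size for the gap between the two barriers.

The setting, unless another is named: electronic energy, ωB97M-V/def2-TZVP//B3LYP-D3(BJ)/def2-SVP, the gas phase, with a barrier measured from the separated molecules. Concerning the two barriers, the blind forecast that the substituted carbon at sulfur path would have the lower barrier does not hold: the barrier in electronic energy above the separated molecules at ωB97M-V/def2-TZVP//B3LYP-D3(BJ)/def2-SVP in the gas phase on the substituted carbon at sulfur path, 11.6 kcal/mol, is higher than that on the substituted carbon at carbon path, 8.9 kcal/mol. The blind forecast of 3.0 kcal/mol for the gap by which the substituted carbon at sulfur path would lie below the other, both barriers taken in electronic energy above the separated molecules at ωB97M-V/def2-TZVP//B3LYP-D3(BJ)/def2-SVP in the gas phase, came out 5.7 kcal/mol too large.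

How far apart, then, do the two paths stand? The barrier in electronic energy above the separated molecules at ωB97M-V/def2-TZVP//B3LYP-D3(BJ)/def2-SVP in the gas phase of the substituted carbon at sulfur path lies 2.7 kcal/mol above that of the substituted carbon at carbon path. Of the two, the substituted carbon at carbon path is favoured over the substituted carbon at sulfur path, of the paths computed.

Could the products separate the paths? The reaction energy in electronic energy between the separate, relaxed molecules of the two sides at ωB97M-V/def2-TZVP//B3LYP-D3(BJ)/def2-SVP in the gas phase on the substituted carbon at carbon path, -85.1 kcal/mol, and that on the substituted carbon at sulfur path, -86.0 kcal/mol, are about the same.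

What do the two saddle points look like? The optimised structure has 2.22 Å for C2-C8 and 2.91 Å for S1-C9 at the transition state of the substituted carbon at sulfur path. Its rival has 2.41 Å for C2-C9 and 2.48 Å for S1-C8 at the transition state of the substituted carbon at carbon path.

How far have the bonds come at these points? By bond order is meant the Wiberg bond order in the IAO basis, at B3LYP-D3(BJ)/def2-SVP. In the calculation, the transition state is early in both paths. The two paths are about the same in the mean share of their change in bond order that the two forming bonds have made and the synchronicity, all at the transition state.

Does the answer hang on the energy method alone? As a check, the barrier in electronic energy above the separated molecules at B3LYP-D3(BJ)/def2-SVP in the gas phase on the substituted carbon at sulfur path, 6.6 kcal/mol, is higher than that on the substituted carbon at carbon path, 5.0 kcal/mol.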